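What can we say about this barrier before anything is computed for this molecule? Let us start with what stands on the whiteboard. The reactant is `[H]/N=C/OC[C-:5]1[CH2:3][N@H+:2]1C`, and we read it slowly. A ring of three atoms holds the nitrogen N2, the methylene carbon C3 and the carbon C5. N2 bears a hydrogen, a methyl group and a formal positive charge; C5 bears a formal negative charge and a side chain that holds an oxygen and an imine end. So plus and minus sit on neighbouring ring atoms, joined by a bond.

The product is `[H]/N=C/OC[C:5](=[CH2:3])[NH:2]C`. The ring is gone. N2-C3 breaks, and that is the one bond that is lost as drawn. C5-C3 rises to a double bond, with C3 as a terminal methylene end. N2 stays on C5, now neutral, still with its hydrogen and its methyl group. The side chain is the same on both sides of the arrow. The whole step reads `[H]/N=C/OC[C-:5]1[CH2:3][N@H+:2]1C>>[H]/N=C/OC[C:5](=[CH2:3])[NH:2]C`, and at the transition state the reacting atoms form a ring of three atoms, the same three we began with.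

Now we need energies, and we fix our convention once: energies are given in electronic energy at ωB97M-V/def2-TZVP//B3LYP-D3(BJ)/def2-SVP in the gas phase, unless something else is named, and a barrier is counted from the minimum at the reactant end of the path. How high is the climb for this ring opening? For our molecule the calculation finds a barrier of 27.2 kcal/mol in electronic energy above the minimum at the reactant end of the path at ωB97M-V/def2-TZVP//B3LYP-D3(BJ)/def2-SVP in the gas phase. And where does the path end? On the product side we get a reaction energy of -58.9 kcal/mol in electronic energy between the minima at the two ends of the path at ωB97M-V/def2-TZVP//B3LYP-D3(BJ)/def2-SVP in the gas phase. As for the place of the top along the path, the saddle point is central.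

Only now do we step back and ask what a collection of relatives has to offer. What makes them relatives, and how many are counted?

What makes these reactions one class: N2-C3 breaks, and C5-C3 and N2-C5 change their bond order; one reactant molecule; the RGD1 data set, computed anew at B3LYP-D3(BJ)/def2-SVP. Nothing else is shared by rule. The numbers of the class are counted over 33 of the reactions of this class from the RGD1 data set that we have computed anew, drawn by lot, each with a path of our own that joins its two ends.

Our anchor is a median barrier of the class of 10.2 kcal/mol in electronic energy above the minimum at the reactant end of the path. How wide is the spread around it? At the one end of the distribution stands a 10th-percentile barrier of the class of 7.0 kcal/mol. At the other end stands a 90th-percentile barrier of the class of 16.2 kcal/mol.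

What does the card then say for our own case? Here the class card's estimate of 10.2 kcal/mol for the barrier in electronic energy above the minimum at the reactant end of the path at ωB97M-V/def2-TZVP//B3LYP-D3(BJ)/def2-SVP in the gas phase, made without this reaction, came out 17.0 kcal/mol too low. How good is this way of estimating among the counted reactions themselves? The test gives a mean absolute error of 2.7 kcal/mol for the card's own estimate of the barrier in electronic energy (the median of the other members), each member left out in turn, and for 61% of the members the left-out estimate lies within two kcal/mol of the calculated barrier.

What about the geometry of the breaking bond? Among the counted saddle points we find a 10th-percentile N2-C3 length of 1.73 Å at the transition states of the class and a 90th-percentile N2-C3 length of 1.93 Å. Our own optimised saddle point has N2-C3 at 1.82 Å at the transition state. For that length, the class card's estimate of 1.84 Å for N2-C3 at the transition state, made without this reaction, came out 0.02 Å too long.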